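Notes on one fork, read from the drawings up. One partner is `CC(=O)[CH:1]=[N+:2]=[N-:6]`. C1 carries a hydrogen and an acetyl group and is double-bonded to N2, which bears a formal plus charge; N6 sits at the terminus of the chain with a formal minus charge. The other partner is `c1cncc(C[C:9]#[CH:8])c1`. Its triple bond joins C8, which carries only a hydrogen, to C9, which carries a methylene group, and that methylene links to a pyridine ring. N2 sits between the two ends of its chain and gets no new bond on either path.

Two pairings are open, and each closes a ring of five atoms. On the substituted carbon at carbon path, C1-C9 and N6-C8 form: `CC(=O)[CH:1]=[N+:2]=[N-:6].c1cncc(C[C:9]#[CH:8])c1>>CC(=O)[C@@H:1]1[N:2]=[N:6][CH:8]=[C:9]1Cc1cccnc1`. Here the methylene group ends up on the ring carbon bonded to C1, and C8, with its hydrogen, is bonded to N6. On the substituted carbon at nitrogen path, C1-C8 and N6-C9 form: `CC(=O)[CH:1]=[N+:2]=[N-:6].c1cncc(C[C:9]#[CH:8])c1>>CC(=O)[C@H:1]1[N:2]=[N:6][C:9](Cc2cccnc2)=[CH:8]1`. Now the methylene group stands on the ring carbon bonded to N6, and C8 is bonded to C1. In both products C1 keeps its hydrogen and its acetyl group, C1-N2 drops to a single bond, and the triple bond between C8 and C9 becomes a ring double bond. Same starting molecules, same ring size; what differs is which alkyne carbon lands on which end of the chain. At the transition state of each path the reacting atoms form a ring of five atoms, with the carbonyl group on C1 s-trans.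

What would one predict from the drawings alone? The forecaster reasoned that C1 would remain the nucleophilic terminus despite the acetyl group, and that N6 would be the electrophilic one. It reasoned, probably mistakenly, that alkyl substitution would push density toward C9, and that the exposed C8 would be the electron-accepting end (an alkyl group usually makes the terminal carbon, here C8, the more electron-rich end). From that doubtful premise, the forecaster expected that C1 with C8 and N6 with C9 would be the electronically matched pairing. Forming C1-C9 would bring the acetyl-bearing carbon into contact with the methylene arm. Forming C1-C8 should set the acetyl group opposite the small hydrogen on C8. The forecaster judged that the substituted carbon at nitrogen path should therefore have the lower barrier. Unless something else is named, an energy here is an electronic energy at ωB97M-V/def2-TZVP on geometries from B3LYP-D3(BJ)/def2-SVP in the gas phase and a barrier is counted from the separated molecules. The blind forecast that the substituted carbon at nitrogen path would have the lower barrier does not hold: the barrier in electronic energy above the separated molecules at ωB97M-V/def2-TZVP//B3LYP-D3(BJ)/def2-SVP in the gas phase on the substituted carbon at nitrogen path, 16.8 kcal/mol, and that on the substituted carbon at carbon path, 16.7 kcal/mol, are about the same.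

On the gap itself, the barrier in electronic energy above the separated molecules at ωB97M-V/def2-TZVP//B3LYP-D3(BJ)/def2-SVP in the gas phase of the substituted carbon at carbon path and that of the substituted carbon at nitrogen path lie 0.1 kcal/mol apart, which counts as about the same. The substituted carbon at carbon path and the substituted carbon at nitrogen path lie too close to name a winner. As for the two products, the reaction energy in electronic energy between the separate, relaxed molecules of the two sides at ωB97M-V/def2-TZVP//B3LYP-D3(BJ)/def2-SVP in the gas phase on the substituted carbon at nitrogen path, -50.9 kcal/mol, and that on the substituted carbon at carbon path, -51.4 kcal/mol, are about the same.

What do the two transition states look like? By bond order is meant the Wiberg bond order in the IAO basis, by charge the IAO charge, at B3LYP-D3(BJ)/def2-SVP. The transition state is early in both paths. The two paths are about the same in the mean share of their change in bond order that the two forming bonds have made and the charge on C1, all at the transition state.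

So what differs between the two saddle points? One measure is synchronicity: the synchronicity at the transition state of the substituted carbon at nitrogen path, 0.89, is smaller than that at the transition state of the substituted carbon at carbon path, 0.99. Bond by bond, C1-C9 and N6-C8 are about equally far along at the transition state of the substituted carbon at carbon path.

Next, the charges on N6, C8 and C9 at each saddle point. Here the calculation has a charge of -0.06 e on N6 at the transition state of the substituted carbon at carbon path, a charge of -0.04 e on C9 and a charge of -0.25 e on C8. Beside these stand a charge of -0.08 e on N6 at the transition state of the substituted carbon at nitrogen path, a charge of -0.24 e on C8 and a charge of -0.05 e on C9.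

Back to the two barriers: the barrier in electronic energy above the separated molecules at B3LYP-D3(BJ)/def2-SVP in the gas phase on the substituted carbon at carbon path, 11.5 kcal/mol, is lower than that on the substituted carbon at nitrogen path, 13.0 kcal/mol.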